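Drawn with its reacting atoms labelled, the step reads `Cc1ccc(C(C)(C)[CH:9]=[O+:1][BH3-:7])cc1>>Cc1ccc(C(C)(C)[CH2:9][O:1][BH2:7])cc1`. Start with what surrounds those atoms. C9 carries one hydrogen and is bonded to a carbon with two methyl groups and a benzene ring, and that ring bears a methyl group of its own. O1 stands between C9 and B7. On the left, C9 and O1 are joined by a double bond, O1 carries a formal plus charge and B7 a formal minus charge, and B7 holds three hydrogens, H7 among them. On the right, both formal charges are gone, the former H7 is bonded to C9, and B7 keeps two hydrogens. The two drawings fix what must change: H7-C9 forms, B7-H7 breaks, and C9-O1 drops to a single bond.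

As drawn, from left to right, this step is a hydride shift from boron to carbon in the Lewis adduct of a borane and a carbonyl compound.

A careful reader wants three things settled before trusting any one figure. How high is the barrier at this saddle point? From which starting point is it counted? Does the figure stay put when the level of theory changes?

The terms come first: the level is ωB97M-V/def2-TZVP//B3LYP-D3(BJ)/def2-SVP in the gas phase and the energies are given in electronic energy, unless something else is named; a barrier is counted from the reactant at its lowest located minimum. With those terms in place, the calculation finds a barrier of 13.6 kcal/mol in electronic energy above the reactant at its lowest located minimum at ωB97M-V/def2-TZVP//B3LYP-D3(BJ)/def2-SVP in the gas phase.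

What does that count start from? The drawing holds one reacting molecule, with no second partner to bring in. Two starting points remain to be examined: the reactant at its lowest located minimum, just used, and the minimum at the end of the path. The second count comes to a barrier of 13.6 kcal/mol in electronic energy above the minimum at the reactant end of the path at ωB97M-V/def2-TZVP//B3LYP-D3(BJ)/def2-SVP in the gas phase.

Now the level of theory. What becomes of the figure when the geometries stay as they are and the energy alone is evaluated anew? With the saddle point and the minima on both sides kept as optimised at B3LYP-D3(BJ)/def2-SVP, the barrier in electronic energy above the reactant at its lowest located minimum in the gas phase comes to 15.2 kcal/mol at B3LYP-D3(BJ)/def2-SVP, 14.0 kcal/mol at PBE0-D3(BJ)/def2-SVP, 14.7 kcal/mol at ωB97X-D/def2-SVP, 14.0 kcal/mol at ωB97X-D/def2-TZVP and 13.6 kcal/mol at ωB97M-V/def2-TZVP. A row of figures needs a reference, so each change has to be set against the level that supplied the geometries. Taking one change at a time, in electronic energy in the gas phase, the change from B3LYP-D3(BJ)/def2-SVP to PBE0-D3(BJ)/def2-SVP//B3LYP-D3(BJ)/def2-SVP lowers the barrier, counted from the reactant at its lowest located minimum, by 1.2 kcal/mol. Next, in electronic energy in the gas phase, the change from B3LYP-D3(BJ)/def2-SVP to ωB97X-D/def2-SVP//B3LYP-D3(BJ)/def2-SVP moves the barrier, counted from the reactant at its lowest located minimum, by 0.6 kcal/mol, which counts as about the same. Last, in electronic energy in the gas phase, the change from B3LYP-D3(BJ)/def2-SVP to ωB97X-D/def2-TZVP//B3LYP-D3(BJ)/def2-SVP lowers the barrier, counted from the reactant at its lowest located minimum, by 1.3 kcal/mol.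

One question remains: where does the step lead? The path closes with a reaction energy of -35.2 kcal/mol in electronic energy between the minima at the two ends of the path at B3LYP-D3(BJ)/def2-SVP in the gas phase. The step ends with a reaction energy of -35.8 kcal/mol in electronic energy between the minima at the two ends of the path at ωB97M-V/def2-TZVP//B3LYP-D3(BJ)/def2-SVP in the gas phase.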